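I start at the reactant end, with every bond as drawn. The reaction is `C[CH:4]=[N+:7]=[N-:3].C[C:6](C1CCC1)=[CH2:2]>>C[C@@H:4]1[N:7]=[N:3][CH2:2][C@:6]1(C)C1CCC1`. As drawn, from left to right, this step is a 1,3-dipolar cycloaddition of a diazo compound to an alkene.

I take the left partner. C4 carries a methyl group and one hydrogen. It is double-bonded to N7, and N7 is double-bonded to N3, the terminal nitrogen. N7 bears the positive formal charge and N3 bears the negative one. Now the right partner. C6 carries a methyl group and a four-membered carbon ring. It is double-bonded to C2, a methylene end.

Now I read the product. I walk around its new ring: C4, N7, N3, C2, C6, and back to C4. That ring has five members. The left partner gives three ring atoms, C4, N7 and N3. The right partner gives two, C6 and C2. C4 keeps its methyl group and its hydrogen. C6 keeps its methyl group and its four-membered carbon ring.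

I list the changes next. Two bonds form: C4-C6 and N3-C2. C4-N7 drops to a single bond. C6-C2 drops to a single bond. N7-N3 is drawn double on both sides. The formal charges on N7 and N3 are gone in the product.

I fix my terms now: unless the sentence names something else, read every energy as electronic energy at B3LYP-D3(BJ)/def2-SVP in the gas phase and every barrier as measured from the complex of the two partners. Also, the charges are IAO charges and the bond orders are of Wiberg's kind, in the IAO basis.

I keep my eyes on C4 and C6, and on N3 and C2. In the calculation, once 3% of the stretch of the path in which the bonds change lies behind, the electronic energy at B3LYP-D3(BJ)/def2-SVP in the gas phase has come to 9.2 kcal/mol above the complex of the two partners; C4-C6 measures 2.70 Å (bond order 0.06), N3-C2 measures 2.59 Å (0.06).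

I commit to those two distances as my gauge along the path. Where does the transition state lie? The transition state lies at 41% of the stretch of the path in which the bonds change. How high does it stand? The climb comes out as a barrier of 18.4 kcal/mol at B3LYP-D3(BJ)/def2-SVP in the gas phase, in electronic energy, above the complex of the two partners. Beside it stands a barrier of 21.0 kcal/mol at ωB97M-V/def2-TZVP//B3LYP-D3(BJ)/def2-SVP in the gas phase, in electronic energy, above the complex of the two partners. Judged by the bond changes, is this transition state early or late? Judged by how far the bond changes have come at the transition state, 34% on average (under 40% early, over 60% late), the transition state is early; the per cent of the stretch says where it lies on the way, which is another measure. The path has a single stage.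

Once more I read C4-C6 and N3-C2. In the computed path, once 74% of the stretch of the path in which the bonds change lies behind, the electronic energy at B3LYP-D3(BJ)/def2-SVP in the gas phase has come to 3.8 kcal/mol above the complex of the two partners; C4-C6 measures 1.91 Å (bond order 0.76), N3-C2 measures 1.90 Å (0.74).

The path goes on beyond the point at 74% of that stretch: the energy there is still 32.8 kcal/mol above the minimum at the product end of the path. The calculation gives a -29.0 kcal/mol reaction energy at B3LYP-D3(BJ)/def2-SVP in the gas phase, in electronic energy, between the minima at the two ends of the path. This step's reaction energy is better taken from ωB97M-V/def2-TZVP, which on the same geometries gives -36.6 kcal/mol.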